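`Cn1c([C:6](C)=[O:1])nc2ccc(Cl)cc21.[IrH+:5]<-1<-2<-3<-45(<-[c]6(C)[c]1([c-]4([c]2([c]63C)C)C)C)<-[NH:7](CC[O:4]5)C`

Start with the organic partner, a ketone. Its carbonyl carbon C6 carries O1 and a methyl group, and C6 is bound to the carbon between the ring nitrogens of a benzimidazole. That benzimidazole has a methyl group on one nitrogen and a chlorine on its benzene ring. Here is the step, with the ketone beside its iridium hydride partner: `Cn1c([C:6](C)=[O:1])nc2ccc(Cl)cc21.[IrH+:5]<-1<-2<-3<-45(<-[c]6(C)[c]1([c-]4([c]2([c]63C)C)C)C)<-[NH:7](CC[O:4]5)C>>Cn1c([C@@H:6](C)[OH:1])nc2ccc(Cl)cc21.[Ir+:5]<-1<-2<-3<-45(<-[c]6(C)[c]1([c-]2(C)[c]4(C)[c]63C)C)[N:7](C)CC[O:4]5`

What sits on the metal? In the starting complex Ir5 bears pentamethylcyclopentadienyl and an amino alkoxide. The hydride H5 is bound to Ir5, and the amine nitrogen N7 carries the proton H7 and a methyl group. N7 and O4 are both bound to Ir5 and are joined by a carbon chain, which closes a chelate ring. The drawing shows a transfer of two hydrogens, one from iridium and one from nitrogen, to a carbonyl group. In the drawing C6-H5 and O1-H7 form while Ir5-H5 and N7-H7 break. The geometries and energies rest on a neural network potential named OrbMol v2. The whole is neutral, as the charges drawn on the metal and on its ring cancel. At the start and at the end the two molecules make up one complex.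

The forecaster was given the structures, the type of step, the method and a remark on the start, and no number. It judged the hydride on Ir5 strongly hydridic, as the methyl-bearing ring and the alkoxide oxygen O4 both pushed electron density onto the metal. It took H7 to be acidic enough to hold O1, giving a hydrogen-bonded pair with the ketone already near the metal, and an organised complex with little entropy or association cost. It saw C6 activated by the electron-poor fused ring, with its ring nitrogen and chlorine helping to stabilise negative charge on O1, and it counted the methyl group on N7 and the metal's ring as only mild crowding, so it looked for a low barrier. It expected the hydride to lead and the proton to lag, at a fairly early to central saddle point with H5 moved moderately from iridium. On the energy balance, it let N7 and O4 rescue the unsaturated metal by lending it electrons, kept the new alcohol hydrogen-bonded to N7, and set the new carbon-hydrogen and oxygen-hydrogen bonds against the lost carbonyl pi bond and metal hydride. From that balance the forecaster judged the step almost thermoneutral, with the end a touch uphill.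

Now turn to the calculation. OrbMol v2 was fitted to ωB97M-V/def2-TZVPD; a small network taught at that level on like steps corrected its electronic energies. Zero-point energy is left out of the electronic energies, and a hydrogen moves in this step. Gas-phase electronic energy is meant, counted from the starting minimum. The complex faces a climb of 13.4 kcal/mol to the saddle point. One arrangement and conformer of the partners was followed, and a lower one is not ruled out. On the barrier the forecaster gave 8.0 kcal/mol, which is 5.4 kcal/mol too low.

Where does the step end? Counted from the start, the final form is 2.6 kcal/mol lower, and the guess for the end minus the start, 2.0 kcal/mol, ended up 4.6 kcal/mol too high. The profile also holds a barrier that comes to 16.0 kcal/mol for the way back.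

How far has the hydride travelled at the top? Ir5-H5 is 1.60 Å in the first minimum and 1.96 Å in the transition state, and at the transition state C6-H5 is 1.20 Å, in the second minimum 1.09 Å. On Ir5-H5 in the transition state the forecaster named 1.72 Å, which is 0.24 Å too short, and the forecast of 1.55 Å for C6-H5 in the transition state ended up 0.35 Å too long.

And the proton? In the first minimum N7-H7 is 1.02 Å, at the saddle point 1.11 Å, and in the second minimum O1-H7 comes to 0.99 Å. No length is given for O1-H7 at the saddle, where the method is less sure. The angle N7-H7-O1 is 171° in the transition state. Put together, at the saddle point the hydride lies nearer to carbon than to the metal but still bridges both, and the proton is on the move.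

What do the heavy atoms do meanwhile? O1-C6 is 1.22 Å in the first minimum, 1.33 Å in the transition structure and 1.41 Å in the second minimum. Ir5-N7 moves from 2.17 Å in the first minimum to 2.11 Å at the transition state and to 1.97 Å in the second minimum, and in the first minimum Ir5-O4 is 2.06 Å, at the transition state 2.00 Å, in the second minimum 1.96 Å.

One boundary remains for you to keep in view. Just this one step of the cycle was calculated.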